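Start with what sits at the reacting atoms. In `C[C:7]#[CH:8]`, C7 carries a methyl group, C8 carries one hydrogen, and these two carbons share a triple bond. In `Brc1ccc([S:1][OH:3])cc1`, S1 carries a benzene ring with a bromine opposite the sulfur, and S1 is also bonded to O3, which bears H3. The change as drawn is `C[C:7]#[CH:8].Brc1ccc([S:1][OH:3])cc1>>C[C:7](=[CH2:8])[S@@:1](c1ccc(Br)cc1)=[O:3]`. The step drawn here, read from left to right, is a syn addition of a sulfenic acid to an alkyne over five centres, giving the vinyl sulfoxide.

The O3-H3 bond breaks, and H3 passes from O3 to C8. The C8-H3 bond forms at the end carbon of the alkyne, which then bears two hydrogens as a methylene end. The C7-S1 bond forms at the carbon that holds the methyl group, placing sulfur on the inner carbon of the new alkene. C8-C7 is drawn triple on the left and double on the right. The bond between sulfur and oxygen is drawn single on the left and double on the right. In the product S1 bears the bromophenyl ring, O3 and C7, and the drawing gives sulfur one defined hand.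

Nothing was optimised in a solvent model: the gas-phase geometries are kept, and the energy in such a model is computed on them as they are; every barrier is taken from the separated molecules; one level serves throughout, B3LYP-D3(BJ)/def2-SVP, and the energies are electronic. From the gas phase to a conductor-like polarizable continuum model of acetonitrile this step's barrier goes from 7.0 kcal/mol to 10.1 kcal/mol, and the shift is +3.1 kcal/mol. Looking at all 338 counted steps of this class, the barrier shifts by a median of +3.0 kcal/mol, in eight of ten steps by +2.3 kcal/mol to +3.7 kcal/mol; this step, itself counted, lies within that span. For a further step that belongs to this class, to get the barrier in the conductor-like model of acetonitrile, add 3.0 kcal/mol to the one in the gas phase, the margin being 0.7 kcal/mol, the farthest that the span runs from its median; such a margin leaves the continuum model's own error aside. Taking this step as the case, 7.0 kcal/mol plus 3.0 kcal/mol is 10.0 kcal/mol; computed in the conductor-like model of acetonitrile, the barrier is 10.1 kcal/mol, and that leaves 0.1 kcal/mol, inside the margin; with nothing added the gap would be 3.1 kcal/mol.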